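Student: How do I sort out the ways a diene and a carbon-sulfur double bond can join?

Tutor: Here is the question to keep in mind. Which end of the diene bonds to sulfur on the path with the lowest barrier, and under which name, endo or exo?

Begin with the structures. The diene is `CO[C:6]([CH:8]=[CH2:2])=[CH2:1]` and the dienophile is `C[C:3](c1ccccc1)=[S:4]`. C1 and C2 are the two methylene ends of the diene. C6 carries the methoxy group, the inner substituent in the names of the paths, and C1 is bonded to C6. C2 is bonded to C8, the other inner carbon. In the dienophile, C3 carries a methyl and a phenyl group and is double-bonded to S4.

One way of joining is drawn here: `CO[C:6]([CH:8]=[CH2:2])=[CH2:1].C[C:3](c1ccccc1)=[S:4]>>CO[C:6]1=[CH:8][CH2:2][C@@:3](C)(c2ccccc2)[S:4][CH2:1]1`. Two bonds form, C2-C3 and C1-S4, and this places sulfur near the inner substituent. Turn the dienophile round and the two bonds that form are C1-C3 and C2-S4, with sulfur opposite the inner substituent. Either way, C6-C8 rises to a double bond, and C3-S4, C1-C6 and C2-C8 each drop to a single bond. Each orientation then comes under two names, exo and endo, which go by the phenyl group. That makes four paths. Each product is a ring of six atoms: `COC1=CC[C@@](C)(c2ccccc2)SC1` for exo near, `COC1=CC[C@](C)(c2ccccc2)SC1` for endo near, `COC1=CCS[C@](C)(c2ccccc2)C1` for endo opposite and `COC1=CCS[C@@](C)(c2ccccc2)C1` for exo opposite. Within each orientation the exo and endo products are drawn as mirror images, but the hand shown is arbitrary, since each path gives both enantiomers.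

Two things are open. Does it matter which end takes the sulfur? And what does the choice between exo and endo do?

To follow the new bonds we need a yardstick: the charges are IAO charges and the bond orders are of Wiberg's kind, in the IAO basis, at B3LYP-D3(BJ)/def2-SVP. For the heights of the paths, energies are given in electronic energy at ωB97M-V/def2-TZVP//B3LYP-D3(BJ)/def2-SVP in the gas phase and a barrier is counted from the separated molecules, unless something else is named.

Take the exo path with sulfur near the inner substituent. C2-C3 has made 33% of its change in bond order at the transition state of the exo sulfur near inner substituent path, and C1-S4 has made 47% of its change in bond order. This path has a 15.1 kcal/mol barrier in electronic energy above the separated molecules at ωB97M-V/def2-TZVP//B3LYP-D3(BJ)/def2-SVP in the gas phase on the exo sulfur near inner substituent path.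

Then take the endo path with sulfur opposite the inner substituent. C1-C3 has made 38% of its change in bond order at the transition state of the endo sulfur opposite inner substituent path, and C2-S4 has made 34% of its change in bond order. This path has an 11.1 kcal/mol barrier in electronic energy above the separated molecules at ωB97M-V/def2-TZVP//B3LYP-D3(BJ)/def2-SVP in the gas phase on the endo sulfur opposite inner substituent path.

The exo path with sulfur opposite the inner substituent makes the same two bonds. C1-C3 has made 39% of its change in bond order at the transition state of the exo sulfur opposite inner substituent path, and C2-S4 has made 35% of its change in bond order. This path has a 13.8 kcal/mol barrier in electronic energy above the separated molecules at ωB97M-V/def2-TZVP//B3LYP-D3(BJ)/def2-SVP in the gas phase on the exo sulfur opposite inner substituent path.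

The endo path with sulfur near the inner substituent makes C2-C3 and C1-S4 again. C2-C3 has made 32% of its change in bond order at the transition state of the endo sulfur near inner substituent path, and C1-S4 has made 46% of its change in bond order. This path has a 14.3 kcal/mol barrier in electronic energy above the separated molecules at ωB97M-V/def2-TZVP//B3LYP-D3(BJ)/def2-SVP in the gas phase on the endo sulfur near inner substituent path.

Now set the two paths with sulfur opposite the inner substituent side by side. Going from the endo sulfur opposite inner substituent path to the exo sulfur opposite inner substituent path raises the barrier in electronic energy above the separated molecules at ωB97M-V/def2-TZVP//B3LYP-D3(BJ)/def2-SVP in the gas phase by 2.7 kcal/mol, from 11.1 kcal/mol to 13.8 kcal/mol. The endo sulfur opposite inner substituent path is favoured over the exo sulfur opposite inner substituent path, of the paths computed.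

What of the pair with sulfur near the inner substituent? The barrier in electronic energy above the separated molecules at ωB97M-V/def2-TZVP//B3LYP-D3(BJ)/def2-SVP in the gas phase on the exo sulfur near inner substituent path, 15.1 kcal/mol, and that on the endo sulfur near inner substituent path, 14.3 kcal/mol, are about the same.

And the whole set? The lowest barrier in electronic energy above the separated molecules at ωB97M-V/def2-TZVP//B3LYP-D3(BJ)/def2-SVP in the gas phase in the series is 11.1 kcal/mol, on the endo sulfur opposite inner substituent path, with a range of 4.0 kcal/mol between the lowest and the highest value of the barrier in electronic energy above the separated molecules at ωB97M-V/def2-TZVP//B3LYP-D3(BJ)/def2-SVP in the gas phase in the series.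

How far has each system come at its transition state? The transition state is early in all four paths. At the transition state of the exo sulfur opposite inner substituent path, C1-C3 and C2-S4 are about equally far along.

Now look at the atoms of the dienophile. What charge does C3 carry at each transition state? In rising order of the charge on C3 at the transition state: the endo sulfur near inner substituent path, -0.10 e, and the exo sulfur near inner substituent path, -0.10 e, about the same; the endo sulfur opposite inner substituent path, -0.05 e, and the exo sulfur opposite inner substituent path, -0.05 e, about the same. And S4? In rising order of the charge on S4 at the transition state: the endo sulfur opposite inner substituent path, -0.13 e, and the exo sulfur opposite inner substituent path, -0.13 e, about the same; the endo sulfur near inner substituent path, -0.04 e, and the exo sulfur near inner substituent path, -0.04 e, about the same.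

Does the charge on S4 go along with the barrier here?

Among the four paths, in every pair that differs in both, the lower barrier in electronic energy above the separated molecules at ωB97M-V/def2-TZVP//B3LYP-D3(BJ)/def2-SVP in the gas phase goes with the more negative charge on S4 at the transition state; in one further pair the barrier differs though that charge does not.

Now the reaction energies. In rising order of the reaction energy in electronic energy between the separate, relaxed molecules of the two sides at ωB97M-V/def2-TZVP//B3LYP-D3(BJ)/def2-SVP in the gas phase: the endo sulfur opposite inner substituent path, -39.2 kcal/mol, and the exo sulfur opposite inner substituent path, -39.2 kcal/mol, about the same; the endo sulfur near inner substituent path, -33.9 kcal/mol, and the exo sulfur near inner substituent path, -33.9 kcal/mol, about the same.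

Does the reaction energy go along with the barrier here?

Among the four paths, in every pair that differs in both, the lower barrier in electronic energy above the separated molecules at ωB97M-V/def2-TZVP//B3LYP-D3(BJ)/def2-SVP in the gas phase goes with the lower reaction energy between the separate, relaxed molecules of the two sides; in one further pair the barrier differs though the reaction energy does not.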